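Question: for the fragmentation `C[C:2](N)([CH:7]=O)[CH2:3][OH:4]>>C[C:2](N)=[CH2:3].O=[CH:7][OH:4]`, follow the path from the reactant end to the product end and say where the transition state lies, what its barrier is, and how the bond changes are timed.

Answer. At the reactant end stands `C[C:2](N)([CH:7]=O)[CH2:3][OH:4]`, with every bond as drawn. The carbon C2 carries four groups: a methyl group, an amino group, the aldehyde carbon C7 and the methylene carbon C3. The hydroxyl oxygen O4 is bonded to C3. The products are the enamine `C[C:2](N)=[CH2:3]` and formic acid, `O=[CH:7][OH:4]`. Reading the two sides against each other gives the list of changes. C7-O4 forms. C2-C7 breaks. C3-O4 breaks. C2-C3 rises to a double bond. The hydroxyl group therefore passes as a whole from C3 to C7, keeping its hydrogen, and the aldehyde carbon leaves C2 with it. The reacting atoms C2, C3, O4 and C7 close a ring of four atoms at the transition state.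

Three things are open. How do the atoms stand, and what is the energy, at the start of the stretch in which the bonds change? Where in that stretch does the transition state lie, and how high is it? Do C7-O4 and C3-O4 change together or one after the other?

Two conventions are needed for what comes next. For the energies, the level is B3LYP-D3(BJ)/def2-SVP in the gas phase and the energies are given in electronic energy, unless something else is named; a barrier is counted from the minimum at the reactant end of the path. For the bonds, the bond orders are of Wiberg's kind, in the IAO basis.

The thing to look at near the start of the stretch is the distance between the oxygen O4 and the aldehyde carbon C7, set beside the two bonds that are to break. In the calculation, 2% into the stretch of the path in which the bonds change, the electronic energy at B3LYP-D3(BJ)/def2-SVP in the gas phase stands at 14.7 kcal/mol above the minimum at the reactant end of the path; C7-O4 is 2.18 Å long (bond order 0.10), C2-C7 is 1.55 Å long (0.91), C3-O4 is 1.44 Å long (0.96).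

The next place to look is the middle of the stretch, with the same three bonds in view: the new carbon-oxygen contact, the old carbon-oxygen bond at C3, and the carbon-carbon bond that holds the aldehyde carbon. There, 48% into that stretch the energy stands at 54.8 kcal/mol; C7-O4 is 1.67 Å long (bond order 0.53), C2-C7 is 1.73 Å long (0.73), C3-O4 is 1.81 Å long (0.66).

Where is the top of the path? According to the computed path, the transition state comes at 62% of the stretch of the path in which the bonds change. As for its character, judged by how far the bond changes have come, the transition state is central.

How far have the three bonds come at that top? The oxygen has two bonds in play, and C3-O4 and C7-O4 are about equally far along at the transition state. For the carbon-carbon bond, at the transition state, C7-O4 is further along than C2-C7.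

How are the two bonds at the oxygen timed over the whole path? The bond orders show that along the path C7-O4 and C3-O4 change together.

How high is the top? The path's own level yields a barrier in electronic energy above the minimum at the reactant end of the path at B3LYP-D3(BJ)/def2-SVP in the gas phase that comes to 61.3 kcal/mol. A single-point energy on the same geometries gives a barrier in electronic energy above the minimum at the reactant end of the path at ωB97M-V/def2-TZVP//B3LYP-D3(BJ)/def2-SVP in the gas phase that comes to 63.4 kcal/mol.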